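Step for today: `C1CC[S:7]C1.CCC[C@@H:9](C)[Br:6]>>CCC[C@H:9](C)[S+:7]1CCCC1.[Br-:6]`.

The forecaster thought that S7 would attack C9 from the side opposite Br6 and that Br6 would leave as bromide. The step drawn here, read from left to right, is a bimolecular alkylation of a sulfide by an alkyl halide to a sulfonium salt. Partner A is `C1CC[S:7]C1`, which bears S7, and partner B is `CCC[C@@H:9](C)[Br:6]`, which bears Br6 and C9.

Reading the drawing: the sulfur-bearing ring has five members and stays whole. C9 carries a methyl group, a propyl chain and a hydrogen besides Br6. S7-C9 forms and C9-Br6 breaks. Two neutral molecules stand on the left and two ions on the right.

The forecaster reasoned that polar surroundings would favour this charge separation and keep the barrier in check. It expected the methyl group and the propyl chain on C9 to hinder the approach of sulfur. It thought sulfur and bromide a well-matched soft pair. Bromide should also be a good leaving group. The forecaster pictured a stretched C9-Br6 and a S7-C9 still long of its final length. It judged the transition state central. The forecaster concluded with one figure for the barrier above the encounter complex and one length for each of the two bonds.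

Over to the calculation, geometry before energies. The path runs in one stage. The saddle point carries a single imaginary frequency of 272i cm-1. Of the stretching of the two forming and breaking bonds in the imaginary mode, S7-C9 makes up 56%.

Take the bond that breaks. The path opens with a C9-Br6 distance of 2.03 Å at the reactant end of the path, and the saddle point shows a C9-Br6 distance of 2.72 Å at the transition state. The forecast of 2.50 Å for C9-Br6 was 0.22 Å too short.

Now the other bond, the one that S7 and C9 share on the right of the drawing. The product end holds an S7-C9 distance of 1.87 Å at the product end of the path, and the saddle point shows an S7-C9 distance of 2.73 Å at the transition state. The forecast of 2.45 Å for S7-C9 was 0.28 Å too short.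

Lengths are one measure of progress, and bond orders are another. The bond orders are of Wiberg's kind, in the IAO basis and the charges are IAO charges, at B3LYP-D3(BJ)/ma-def2-SVP (with p functions on hydrogen). The saddle point has a bond order of 0.27 for S7-C9 at the transition state and a bond order of 0.34 for C9-Br6. How far is that along the way? S7-C9 has made 28% of its change in bond order, and C9-Br6 has made 64% of its change in bond order. On average the two forming and breaking bonds stand at 46% of their change in bond order. The blind forecast that the transition state would be central holds: the transition state is central. At the transition state, C9-Br6 is further along than S7-C9, with a synchronicity of 0.62 at the transition state.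

Charges next, for the atom that leaves and the atom that attacks. The bromine entry runs from Br6 with a charge of -0.18 e at the reactant end of the path to Br6 with a charge of -0.72 e at the transition state. The sulfur entry runs from S7 with a charge of -0.03 e at the reactant end of the path to S7 with a charge of 0.13 e at the transition state.

Energies now. The level is ωB97M-V/def2-TZVP//B3LYP-D3(BJ)/ma-def2-SVP (with p functions on hydrogen) in a conductor-like polarizable continuum model of acetonitrile and the energies are given in electronic energy, unless something else is named; a barrier is counted from the complex of the two partners; the geometries were optimised in that medium too. For the step as a whole, the calculation has a reaction energy of -7.3 kcal/mol in electronic energy between the minima at the two ends of the path at ωB97M-V/def2-TZVP//B3LYP-D3(BJ)/ma-def2-SVP (with p functions on hydrogen) in a conductor-like polarizable continuum model of acetonitrile.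

What does it cost to get each partner ready for the saddle point? The electronic distortion energy of partner B at B3LYP-D3(BJ)/ma-def2-SVP (with p functions on hydrogen) in a conductor-like polarizable continuum model of acetonitrile, 20.5 kcal/mol, is larger than that of partner A, 0.1 kcal/mol. The 0.1 kcal/mol of electronic energy to distort partner A, the 20.5 kcal/mol of electronic energy to distort partner B and the electronic interaction energy of -10.8 kcal/mol between them add up to the barrier of 9.8 kcal/mol in electronic energy above the separated molecules at B3LYP-D3(BJ)/ma-def2-SVP (with p functions on hydrogen) in a conductor-like polarizable continuum model of acetonitrile.

That leaves the height the forecast was aimed at. The calculation closes on a barrier in electronic energy above the complex of the two partners at ωB97M-V/def2-TZVP//B3LYP-D3(BJ)/ma-def2-SVP (with p functions on hydrogen) in a conductor-like polarizable continuum model of acetonitrile that comes to 21.3 kcal/mol. The blind forecast of 23.0 kcal/mol for the barrier in electronic energy above the complex of the two partners at ωB97M-V/def2-TZVP//B3LYP-D3(BJ)/ma-def2-SVP (with p functions on hydrogen) in a conductor-like polarizable continuum model of acetonitrile was 1.7 kcal/mol too high, which counts as a hit.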